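Which bonds have to change in `CC(=O)N(C)[C:1]1=[CH:3][C@@H:8](C)[O:4]1>>CC(=O)N(C)[C:1](/[CH:3]=[CH:8]/C)=[O:4]`? One bond has to break, O4-C8, and no bond forms between atoms that were apart. O4-C1 rises to a double bond, C3-C8 rises to a double bond, and C1-C3 drops to a single bond. C1 carries the nitrogen that also bears a methyl group and an acetyl group, and C8 carries a methyl group. As drawn, from left to right, this step is a four-electron ring opening of a 2H-oxete.

What has to be known before a number for this step means anything? How high is the climb to the saddle point, and what exactly is that height counted in and counted from? What becomes of it when other levels are applied to the very same structures? Does a surrounding continuum move it? And where does the step end?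

Barriers are counted from the reactant at its lowest located minimum; unless something else is named they are given in electronic energy, in the gas phase, at ωB97M-V/def2-TZVP//B3LYP-D3(BJ)/def2-SVP. With those terms in place, the calculation arrives at a barrier in electronic energy above the reactant at its lowest located minimum at ωB97M-V/def2-TZVP//B3LYP-D3(BJ)/def2-SVP in the gas phase that comes to 21.3 kcal/mol.

Is that the one figure to quote for this saddle point? A sceptic wants the other levels beside it. Side by side, the barrier in electronic energy above the reactant at its lowest located minimum in the gas phase, always with the saddle point and the minima on both sides as optimised at B3LYP-D3(BJ)/def2-SVP, comes to 18.7 kcal/mol at B3LYP-D3(BJ)/def2-SVP, 18.4 kcal/mol at B3LYP-D3(BJ)/6-31G(d), 23.0 kcal/mol at ωB97X-D/def2-SVP, 21.8 kcal/mol at ωB97X-D/def2-TZVP and 21.3 kcal/mol at ωB97M-V/def2-TZVP. Each alternative can also be held against the level that produced the geometries. For the first of them, in electronic energy in the gas phase, the change from B3LYP-D3(BJ)/def2-SVP to B3LYP-D3(BJ)/6-31G(d)//B3LYP-D3(BJ)/def2-SVP moves the barrier, counted from the reactant at its lowest located minimum, by 0.4 kcal/mol, which counts as about the same. For the next, in electronic energy in the gas phase, the change from B3LYP-D3(BJ)/def2-SVP to ωB97X-D/def2-SVP//B3LYP-D3(BJ)/def2-SVP raises the barrier, counted from the reactant at its lowest located minimum, by 4.3 kcal/mol. For the third, in electronic energy in the gas phase, the change from B3LYP-D3(BJ)/def2-SVP to ωB97X-D/def2-TZVP//B3LYP-D3(BJ)/def2-SVP raises the barrier, counted from the reactant at its lowest located minimum, by 3.1 kcal/mol.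

All of that describes a molecule with nothing around it. What does a surrounding continuum do to the barrier at the level of the geometries? Two models of one solvent come first. Going from the gas phase to a conductor-like polarizable continuum model of acetonitrile at B3LYP-D3(BJ)/def2-SVP, in electronic energy, lowers the barrier, counted from the reactant at its lowest located minimum, by 1.1 kcal/mol. Going from the gas phase to the SMD (solvation model based on density) continuum model of acetonitrile at B3LYP-D3(BJ)/def2-SVP, in electronic energy, moves the barrier, counted from the reactant at its lowest located minimum, by 0.8 kcal/mol, which counts as about the same. The second solvent gets the same two models. Going from the gas phase to a conductor-like polarizable continuum model of toluene at B3LYP-D3(BJ)/def2-SVP, in electronic energy, moves the barrier, counted from the reactant at its lowest located minimum, by 0.6 kcal/mol, which counts as about the same. Going from the gas phase to the SMD (solvation model based on density) continuum model of toluene at B3LYP-D3(BJ)/def2-SVP, in electronic energy, moves the barrier, counted from the reactant at its lowest located minimum, by 0.4 kcal/mol, which counts as about the same.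

Where, finally, does the path arrive, with O4-C8 gone and the chain open? The step has a -33.2 kcal/mol reaction energy in electronic energy between the minima at the two ends of the path at B3LYP-D3(BJ)/def2-SVP in the gas phase. The step also shows a -29.6 kcal/mol reaction energy in electronic energy between the minima at the two ends of the path at ωB97M-V/def2-TZVP//B3LYP-D3(BJ)/def2-SVP in the gas phase.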